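`CO[C:8]1=[CH:1][CH2:3][S:7](=O)(=O)[CH2:4][CH:6]=[CH:5]1>>CO/[C:8]([CH:1]=[CH2:3])=[CH:5]/[CH:6]=[CH2:4].O=[S:7]=O`

`N#Cc1cccc([C:8]2=[CH:1][CH2:3][S:7](=O)(=O)[CH2:4][CH:6]=[CH:5]2)c1>>N#Cc1cccc(/[C:8]([CH:1]=[CH2:3])=[CH:5]/[CH:6]=[CH2:4])c1.O=[S:7]=O`

The two reactions drawn here belong to one class: read from left to right, each is a cheletropic loss of sulfur dioxide from a 2,7-dihydrothiepine 1,1-dioxide to a hexa-1,3,5-triene whose middle double bond is cis along the chain.

The methoxy member and the 3-cyanophenyl member share the same ring and the same bond changes. Each starts from a seven-membered ring of six carbons and one sulfur, and that sulfur, S7, carries two oxygens. Walking round the ring from S7, you meet the methylene carbon C3, then C1, C8, C5, C6 and the methylene carbon C4, which closes back onto S7. The ring has two double bonds, one between C1 and C8, the other between C5 and C6. Two bonds break in both reactions, C3-S7 and C4-S7, and no new connection between atoms forms. Along the carbon chain, C3-C1, C8-C5 and C6-C4 each rise to a double bond. C1-C8 and C5-C6 each drop to a single bond. The one change is the group on C8. In the methoxy member, C8 carries an oxygen that bears a methyl group. In the 3-cyanophenyl member, C8 carries a benzene ring joined through one of its carbons, with a cyano group at position three counted from that carbon. C8 has no bond to S7: it stands two bonds from C3 and three from C4, and both of its ring bonds change order. Each reaction gives two products: sulfur dioxide, from S7 and its two oxygens, and an open chain of six carbons running C3, C1, C8, C5, C6, C4, with the group still on C8.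

One set of geometries, from the gas phase, serves both media; no lower barrier is named where the two lie within 1.0 kcal/mol; all barriers here are electronic energies from one level, B3LYP-D3(BJ)/def2-SVP; for either member a barrier is the height above the reactant at its lowest located minimum.

In the gas phase the calculation gives 19.6 kcal/mol for the methoxy member and 20.2 kcal/mol for the 3-cyanophenyl member; at 0.6 kcal/mol apart the two are too close to call.

In a conductor-like polarizable continuum model of acetonitrile, the methoxy member has a barrier of 19.4 kcal/mol and the 3-cyanophenyl member one of 21.4 kcal/mol; the methoxy member's is the lower by 2.0 kcal/mol.

Set against the gas phase, the conductor-like model of acetonitrile moves the methoxy member's barrier by -0.2 kcal/mol and the 3-cyanophenyl member's by +1.2 kcal/mol: the gap (the 3-cyanophenyl member's barrier less the methoxy member's) goes from +0.6 kcal/mol to +2.0 kcal/mol and so moves by 1.4 kcal/mol.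

With 128 pairs of 92 reactions of this class counted, the median size of a barrier's move is 1.2 kcal/mol, that of a gap's move 0.3 kcal/mol; 0.6 kcal/mol or less is the move of eight gaps in ten; taken over the 67 pairs whose gap is called in the gas phase: the same order in the conductor-like model of acetonitrile in 61, the other order in none, too close to call in 6; this pair is among those counted.

When a further pair of the class is taken up, carry the gap over from the gas phase to the conductor-like model of acetonitrile unchanged and allow 0.6 kcal/mol, which covers eight cases of ten; the barriers themselves move at least twice as far: 1.2 kcal/mol in the median against 0.3 kcal/mol; how true the continuum model is lies outside these numbers.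

This pair's gap moves by 1.4 kcal/mol, beyond the allowance of 0.6 kcal/mol; too close to call in the gas phase, the pair's order is called in the conductor-like model of acetonitrile: the methoxy member has the lower barrier.

How often such an estimate holds was counted on some computed cases of the class; for further cases it may hold less often.

The gas-phase barriers are better taken from ωB97M-V/def2-TZVP, which on the same geometries gives 37.1 kcal/mol for the methoxy member and 37.3 kcal/mol for the 3-cyanophenyl member.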